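How far along its path does the saddle point lie in `C[Si](C)(C)[C:6]1=[CH:1][C@H:10]2[CH:3]=[CH:5][C@@H:7]1[CH2:4][CH2:9]2>>C[Si](C)(C)[c:6]1[cH:1][cH:10][cH:3][cH:5][cH:7]1.[CH2:4]=[CH2:9]`, and does that go with the rest of its class?

The bonds to name are C10-C9 and C7-C4: two bonds break here, and that parts the pair of carbons C4 and C9 from the rest as one small molecule, `C=C`. The step drawn here, read from left to right, is a retro-Diels-Alder loss of an alkene from a bicyclooctadiene to an arene.

Let us go through it slowly, from the drawing. The reactant `C[Si](C)(C)[C:6]1=[CH:1][C@H:10]2[CH:3]=[CH:5][C@@H:7]1[CH2:4][CH2:9]2` has two bridgehead carbons, C10 and C7, each carrying one hydrogen. Three bridges of two carbons each span them. One bridge is C1 and C6, joined by a double bond. A second is C3 and C5, also joined by a double bond. The third is C9 and C4, a saturated pair of methylene carbons, with C9 bonded to C10 and C4 bonded to C7.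

The two breaking bonds are the links between this third bridge and the bridgeheads. No bond forms between atoms that were unbonded in the reactant: every other change is a change of order along a bond that already exists. C4-C9 rises to a double bond. The four bonds C10-C1, C10-C3, C6-C7 and C7-C5 gain double-bond character. C1-C6 and C5-C3, drawn double in the reactant, lose double-bond character. The atoms C6, C1, C10, C3, C5 and C7 stay joined in that sequence, and they make up the six-membered ring of `C[Si](C)(C)c1ccccc1`.

Now for what the reacting atoms carry. The one substituent is the trimethylsilyl group, which sits on C6 and stays there in the product. C6 is bonded directly to the bridgehead C7, the atom that loses C4. The other bridgehead, C10, is separated from C6 by C1, which carries a hydrogen. C3 and C5 carry one hydrogen each, and C4 and C9 keep two hydrogens each. That is the whole of the drawn change, and the question of where the saddle point lies now goes to the calculation.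

A bond's progress is the share made of its change in Wiberg bond order from end to end of the path; the energies, electronic, in the gas phase, at B3LYP-D3(BJ)/def2-SVP, count from the minimum at the reactant end of the path. The barrier comes to 29.7 kcal/mol, the reaction energy to -4.0 kcal/mol. The saddle point in numbers: C10-C9 2.12 Å (bond order 0.46) and C7-C4 2.10 Å (bond order 0.48). On the mean the two breaking bonds have come 51% of their way at the saddle point; the 43 steps of its class computed alike show a median of 50%, eight of ten between 49% and 50%: this step lies at the upper edge of that span. Of these steps the half with a reaction energy of -10.3 kcal/mol or under has its saddle points at a median of 49%, the other half at 50%: in this class the two halves do not part clearly; this step is of the less downhill half. The 87 classes computed alike, cut in three by their median reaction energies: in the most downhill third (-107.9 kcal/mol to -31.5 kcal/mol) the classes' saddle points lie at a median of 27%, in the middle third at 39%, in the third at the uphill end (-9.5 kcal/mol to +39.7 kcal/mol) at 51%; this step's class, at -10.3 kcal/mol, is of the middle third; for related steps textbooks know this direction, the more downhill the earlier the saddle point, as the Hammond postulate.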